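Look first at what sits on the reacting atoms. In `Br[C:7]#[N+:9][O-:1]` the carbon C7 carries a bromine, and the chain runs on through N9 to the oxygen O1, which bears the formal negative charge. In `CC(C)(C)/[CH:3]=[CH:5]/[N+](=O)[O-]` the alkene carbon C3 holds the tert-butyl group and C5 holds the nitro group. Which bonds must appear? C7-C3 forms and O1-C5 forms, and the product is `CC(C)(C)[C@@H]1C(Br)=NO[C@H]1[N+](=O)[O-]`. At the saddle point the reacting atoms make a ring of five atoms.

How high would you place the barrier from the drawings alone? The forecaster reasoned that the nitro group pulls electron density out of the alkene. It reasoned that C3 would be the receiving end for C7, while O1 would close onto C5. The bromine and the nitro group were expected to narrow the frontier gap and ease the climb. The forecaster thought that the tert-butyl group and the bromine would meet where C7-C3 is made, and that some nitro conjugation would be given up. For the reaction energy the forecaster argued that two pi bonds would be traded for two sigma bonds and that an energy-rich dipole would become an oxime-like unit. It expected the lost conjugation and the neighbouring tert-butyl and nitro groups to take a little back.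

Before any energy, you need the convention: barriers are counted from the separated molecules; unless something else is named they are given in electronic energy, in the gas phase, at ωB97M-V/def2-TZVP//B3LYP-D3(BJ)/def2-SVP. For this saddle point the calculation finds an 11.6 kcal/mol barrier in electronic energy above the separated molecules at ωB97M-V/def2-TZVP//B3LYP-D3(BJ)/def2-SVP in the gas phase. The blind forecast of 13.0 kcal/mol for the barrier in electronic energy above the separated molecules at ωB97M-V/def2-TZVP//B3LYP-D3(BJ)/def2-SVP in the gas phase came out 1.4 kcal/mol too high, which counts as a hit. On the energy of the whole step, the blind forecast of -42.0 kcal/mol for the reaction energy in electronic energy between the separate, relaxed molecules of the two sides at ωB97M-V/def2-TZVP//B3LYP-D3(BJ)/def2-SVP in the gas phase came out 13.8 kcal/mol too high.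

From where else can you count? The two partners form a complex, and from that zero you get an 18.1 kcal/mol barrier in electronic energy above the complex of the two partners at ωB97M-V/def2-TZVP//B3LYP-D3(BJ)/def2-SVP in the gas phase. At the geometry's own level, counted from the complex of the two partners the barrier in electronic energy at B3LYP-D3(BJ)/def2-SVP in the gas phase is 8.4 kcal/mol higher than counted from the separated molecules. One caution: in a basis of this size each partner borrows the other's basis functions once the two are close, which lowers the complex and the transition state by a few kcal/mol against the separated molecules (basis-set superposition).

What do other levels make of the same geometries? Side by side, with the saddle point and the minima on both sides kept as optimised at B3LYP-D3(BJ)/def2-SVP, the barrier in electronic energy above the separated molecules in the gas phase comes to 6.4 kcal/mol at B3LYP-D3(BJ)/def2-SVP, 13.9 kcal/mol at B3LYP/6-31G(d), 9.7 kcal/mol at PBE0-D3(BJ)/def2-TZVP and 11.6 kcal/mol at ωB97M-V/def2-TZVP. Taking one shift alone, in electronic energy in the gas phase, the change from B3LYP-D3(BJ)/def2-SVP to B3LYP/6-31G(d)//B3LYP-D3(BJ)/def2-SVP raises the barrier, counted from the separated molecules, by 7.5 kcal/mol. For the other functional, in electronic energy in the gas phase, the change from B3LYP-D3(BJ)/def2-SVP to PBE0-D3(BJ)/def2-TZVP//B3LYP-D3(BJ)/def2-SVP raises the barrier, counted from the separated molecules, by 3.2 kcal/mol.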